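`COCc1ccc([C:2]#[N+:4][S-:7])cc1.Br[C:5]#[CH:1]>>COCc1ccc(-[c:2]2[n:4][s:7][cH:1][c:5]2Br)cc1`

`O=Cc1ccc([C:2]#[N+:4][S-:7])cc1.Br[C:5]#[CH:1]>>O=Cc1ccc(-[c:2]2[n:4][s:7][cH:1][c:5]2Br)cc1`

The pair shown is made of two reactions of a single class: each time, from left to right as drawn, a 1,3-dipolar cycloaddition of a nitrile sulfide to an alkyne.

Both reactions have the same alkyne on the left-hand side, bromoethyne, with bromine on C5 and hydrogen on C1. Beside it stands a nitrile sulfide in which C2 is triply bonded to N4, N4 carries a formal positive charge, and S7, bonded to N4, carries a formal negative charge. In the methoxymethyl member and in the formyl member alike, C2 is attached to a benzene ring. The right-hand side of each reaction is a single molecule, an isothiazole, with a five-membered ring of C2, N4, S7, C1 and C5. That ring holds two bonds absent from the left-hand side: C2-C5 and S7-C1 form in both members. No connection between two atoms is gone. C2-N4 and C5-C1, drawn as triple bonds on the left-hand side, are ring bonds on the right-hand side, and the formal charges on N4 and S7 are gone. In the product, C2 bears the benzene ring, C5 the bromine and C1 the hydrogen. The one group that is changed stands on the benzene ring: a methoxymethyl group in the methoxymethyl member, a formyl group in the formyl member. It stands on the ring carbon para to the one bonded to C2, on each side of each reaction, neither on an atom whose bonds change nor next to one.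

Both reaction energies are defined alike: the difference between the separate, relaxed molecules of the two sides, with the left-hand side subtracted; structures are not part of the comparison: reactants and products are those optimised at B3LYP-D3(BJ)/def2-SVP for both levels; the reaction energies compared are electronic ones, for the gas phase; lower means further towards the negative; at 1.0 kcal/mol or less apart, two reaction energies are too close to call.

The methoxymethyl member has a reaction energy of -82.5 kcal/mol at M06-2X/def2-TZVP, the formyl member one of -84.0 kcal/mol; the formyl member's reaction energy is the lower of the two, by 1.5 kcal/mol.

At ωB97M-V/def2-TZVP, -89.8 kcal/mol is computed as the reaction energy of the methoxymethyl member, -91.4 kcal/mol as that of the formyl member, so that the formyl member lies 1.6 kcal/mol lower.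

The difference, the formyl member's reaction energy less the methoxymethyl member's, is what a formal exchange would cost or give: the formyl member's reaction forwards together with the methoxymethyl member's backwards.

From M06-2X/def2-TZVP to ωB97M-V/def2-TZVP, -7.3 kcal/mol is the shift of the methoxymethyl member's reaction energy and -7.4 kcal/mol that of the formyl member's: the difference goes from -1.5 kcal/mol to -1.6 kcal/mol, a change of 0.1 kcal/mol.

Within the class (434 counted pairs from 325 reactions), by size, reaction energies shift by 7.1 kcal/mol in the median and differences change by 0.2 kcal/mol; eight in ten differences change by no more than 0.6 kcal/mol; a lower member can be named at M06-2X/def2-TZVP in 235 pairs: at ωB97M-V/def2-TZVP the same member is lower in 222, the other in none, and the call is too close in 13; the pairs counted for the class include this pair.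

On a further pair from this class, the difference at M06-2X/def2-TZVP is kept as the estimate at ωB97M-V/def2-TZVP, with 0.6 kcal/mol either way covering eight cases out of ten; in 222 of the 235 ranked pairs the lower member stays the same; one reaction energy alone shifts by 7.1 kcal/mol in the median, at least double the 0.2 kcal/mol of a difference; the 0.6 kcal/mol reflects how the differences scatter, not how accurate either level is.

Carried over unchanged, this pair's difference would be off by 0.1 kcal/mol, within the 0.6 kcal/mol allowed; and the formyl member keeps the lower reaction energy from M06-2X/def2-TZVP to ωB97M-V/def2-TZVP.

How often such an estimate holds was counted on some computed cases of the class; for further cases it may hold less often.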